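Which groups sit at the atoms that react? In `C[C:2]#[N+:3][N-:9][C:4](c1cccc(F)c1)=[C:1](C)[CH3:10]>>C/[CH:2]=[N:3]/[N:9]=[C:4](/c1cccc(F)c1)[C:1](C)=[CH2:10]`, C2 carries a methyl group, and C10 is itself a methyl carbon on C1, which carries a second methyl group. H10 is one of the three hydrogens on C10. C4, next to C1, carries a meta-fluorophenyl group.

As drawn, from left to right, this step is a [1,6] shift of hydrogen from a methyl group, cis to the dipole on the far carbon of the vinyl group, to the nitrile carbon of an N-vinyl nitrile imine, giving an azine.

This shift is one of two rival steps of this nitrile imine, and this calculation does not show it to beat the other, ring closure to a 4H-pyrazole.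

What is the molecule on the left? `C[C:2]#[N+:3][N-:9][C:4](=[C:1](C)[CH3:10])c1cccc(F)c1` is the nitrile imine, with its dipole made up of C2, N3 and N9: C2 is triple-bonded to N3, N3 bears a formal plus charge and N9 a formal minus charge. N9 is singly bonded to C4, and C4 is double-bonded to C1, which gives the vinyl group of the name.

What is the molecule on the right? `[CH2:10]=[C:1](C)/[C:4](=[N:9]\[N:3]=[CH:2]\C)c1cccc(F)c1` is the azine, with a formal charge on none of its atoms and a methylene end at C10.

Which bonds are new and which are gone? H10-C2 forms and H10-C10 breaks, one bond of each kind, at the two ends of the six-atom chain C10, C1, C4, N9, N3, C2. C10-C1 rises to a double bond, C4-N9 rises to a double bond, and C1-C4 drops to a single bond. N3-C2 is drawn triple on the left and double on the right.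

Throughout this class one molecule becomes another; a reaction energy here is the product side's energy less the reactant side's, taken between the reactant and the product, each at its lowest located minimum; the level is B3LYP-D3(BJ)/def2-SVP in the gas phase, for geometries and harmonic frequencies too; 298.15 K, every species an ideal gas at 1 atm; the entropy term means minus the temperature times the entropy of the product side less that of the reactant side, so lost entropy shows as a plus. A correction of +1.2 kcal/mol leads from this step's reaction energy of -21.0 kcal/mol in electronic energy to -19.8 kcal/mol in free energy. +1.1 kcal/mol is the entropy term by itself: with the count of molecules unchanged, translation carries over and rotation nearly so; beside the entropy term stands +0.1 kcal/mol of zero-point energy and thermal enthalpy. Whatever the class, over 17,607 computed steps in which one molecule becomes another, the largest with 26 non-hydrogen atoms, the corrections centre on a median of +0.1 kcal/mol, with four in five between -1.6 kcal/mol and +3.1 kcal/mol; a step of an unknown class can go by the rule by the count of molecules: its electronic reaction energy alone, with a margin of 3.0 kcal/mol. Narrowed to this class (99 counted steps) the median correction is +1.4 kcal/mol and four in five fall between +0.6 kcal/mol and +2.5 kcal/mol; this step's own correction lies inside that range. The class's rule gives a further step's reaction energy in free energy as its electronic reaction energy plus 1.4 kcal/mol, and its margin is 1.1 kcal/mol, and at least four in five of the counted corrections lie that near the median; the two margins come from how far the corrections scatter; the error of the level itself is in neither; this class's margin exceeds half of its median correction (1.1 kcal/mol against 1.4 kcal/mol): four in five counted steps are corrected the same way, by anything from +0.6 kcal/mol to +2.5 kcal/mol, so the class's rule gives the sign rather than the amount. Worked on this step, the rule by the count of molecules keeps -21.0 kcal/mol; the calculation has -19.8 kcal/mol; the two lie 1.2 kcal/mol apart, inside the count's margin of 3.0 kcal/mol. With the class's median instead, -21.0 kcal/mol plus 1.4 kcal/mol makes -19.6 kcal/mol, 0.2 kcal/mol away from the computed -19.8 kcal/mol, inside the class's margin of 1.1 kcal/mol; the nearer estimate is the class's.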